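`C1C[O:5][CH2:4]CO1`

C4-H4a breaks, C4-H4b breaks, H4a-H4b forms and C4-O5 rises to a double bond, as drawn here: `C1C[O:5][CH2:4]CO1>>C1C[O+:5]=[C-:4]CO1.[H][H]`. Steps of two public data sets, computed anew, with the same pattern of forming, breaking and order-changing bonds between the same elements make up its class. The starting molecule is dioxane, a saturated six-membered ring of four carbons and two oxygens. Each oxygen has a carbon on both sides, and two methylene groups separate one oxygen from the other along either path round the ring. Every ring bond is a single bond, and the ring carries no substituents. The reacting carbon is C4, one of the four methylene carbons. It carries H4b and H4a, and its other two bonds go to the ring oxygen O5 and to the neighbouring methylene carbon, which is in turn joined to the second ring oxygen. O5 has two single bonds, one to C4 and one to the ring carbon on its other side. As drawn, neither C4 nor O5 bears a formal charge. There is one reactant molecule and no partner. Both departing hydrogens come from the same carbon, so H4b and H4a leave as a molecule of dihydrogen, the second product. The other product keeps the six-membered ring. What is new in it lies at C4 and O5: a double bond joins the two atoms, C4 bears no hydrogen and a formal negative charge, and O5 bears a formal positive charge. At the saddle point, C4, H4a and H4b form a ring of three atoms, and C4-O5 lies outside that ring. Counted from the minimum at the reactant end of the path: electronic energies, gas phase, geometries from B3LYP-D3(BJ)/def2-SVP throughout. -2.4 kcal/mol: by so much this step's barrier moves from M06-2X/def2-TZVP, 93.9 kcal/mol, to ωB97M-V/def2-TZVP, 91.5 kcal/mol. Among the 75 steps of its class computed alike the median move is -2.8 kcal/mol; between -3.0 kcal/mol and -2.5 kcal/mol lie eight of ten: this step lies over the upper end of that span. The barrier at M06-2X/def2-TZVP with the class's median added came within 0.3 kcal/mol of the barrier at ωB97M-V/def2-TZVP in eight of ten or more of these steps: allow for as much on a next step of the class. On this step itself 93.9 kcal/mol with the median added gives 91.1 kcal/mol, 0.4 kcal/mol from the 91.5 kcal/mol at ωB97M-V/def2-TZVP: outside that allowance; taken as it is, the barrier at M06-2X/def2-TZVP misses that at ωB97M-V/def2-TZVP by 2.4 kcal/mol; this step is itself among the 75 steps counted.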